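How high is the barrier of this step, and which of its numbers should I quote?

Start with the drawing: `C[N:4]1[C:6](=[O:10])[C:2](=[O:7])[CH:1]=[C:9]1c1ccc(F)cc1>>C/[N:4]=[C:9](\c1ccc(F)cc1)[CH:1]=[C:2]=[O:7].[C-:6]#[O+:10]`. The ring has five atoms: N4, C6, C2, C1 and C9. N4 carries a methyl group, C9 carries the para-fluorophenyl ring, and C6 and C2 are neighbouring carbonyl carbons bearing O10 and O7. Two bonds break, N4-C6 and C6-C2, so C6 leaves with O10. On the right-hand side, N4-C9 and C2-C1 rise to double bonds and C1-C9 drops to a single bond.

The step drawn here, read from left to right, is a loss of carbon monoxide from a pyrrole-2,3-dione to an imidoylketene.

What would one expect from the structures alone? The forecaster reasoned that C6-C2 would be weak because it joins two carbonyl carbons. The forecaster judged that N4-C6 would cost more to break as an amide-type bond. It expected a barrier characteristic of such diones on heating. The forecaster reasoned that the two lost ring bonds would be repaid by the triple bond of carbon monoxide and two new pi bonds. It expected a slightly uphill reaction because ketenes and imines should be only moderately stable.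

Now for the numbers, and first the convention behind them: barriers are counted from the reactant at its lowest located minimum; unless something else is named they are given in electronic energy, in the gas phase, at ωB97M-V/def2-TZVP//B3LYP-D3(BJ)/def2-SVP. For the saddle point itself, the calculation has a barrier in electronic energy above the reactant at its lowest located minimum at ωB97M-V/def2-TZVP//B3LYP-D3(BJ)/def2-SVP in the gas phase that comes to 43.3 kcal/mol. On the height of the climb, the blind forecast of 36.0 kcal/mol for the barrier in electronic energy above the reactant at its lowest located minimum at ωB97M-V/def2-TZVP//B3LYP-D3(BJ)/def2-SVP in the gas phase was 7.3 kcal/mol too low.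

That is your first candidate, so let us walk through the kinds of energy one at a time. With zero-point energy, the step has a barrier in electronic energy with zero-point energy above the reactant at its lowest located minimum at ωB97M-V/def2-TZVP//B3LYP-D3(BJ)/def2-SVP in the gas phase that comes to 39.7 kcal/mol. The next kind gives a barrier in enthalpy above the reactant at its lowest located minimum at ωB97M-V/def2-TZVP//B3LYP-D3(BJ)/def2-SVP in the gas phase that comes to 40.5 kcal/mol. Then comes a barrier in free energy (harmonic, 1 atm) above the reactant at its lowest located minimum at ωB97M-V/def2-TZVP//B3LYP-D3(BJ)/def2-SVP in the gas phase that comes to 38.5 kcal/mol.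

The treatment of low modes after Grimme gives each vibration an entropy between that of a harmonic oscillator and that of a free rotor, closer to the rotor the softer the vibration, while zero-point energy and enthalpy stay harmonic. With that treatment, the step has a barrier in free energy (low modes after Grimme, 1 atm) above the reactant at its lowest located minimum at ωB97M-V/def2-TZVP//B3LYP-D3(BJ)/def2-SVP in the gas phase that comes to 38.9 kcal/mol.

The standard state is the last thing to change, and it gives a barrier in free energy (harmonic, 1 M) above the reactant at its lowest located minimum at ωB97M-V/def2-TZVP//B3LYP-D3(BJ)/def2-SVP in the gas phase that comes to 38.5 kcal/mol and a barrier in free energy (low modes after Grimme, 1 M) above the reactant at its lowest located minimum at ωB97M-V/def2-TZVP//B3LYP-D3(BJ)/def2-SVP in the gas phase that comes to 38.9 kcal/mol.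

The count also has a second starting point, and from there the step has a barrier in electronic energy above the minimum at the reactant end of the path at ωB97M-V/def2-TZVP//B3LYP-D3(BJ)/def2-SVP in the gas phase that comes to 43.3 kcal/mol.

So whichever number you quote, name its kind and its zero beside it. Where does the step lead?

The path has a 29.0 kcal/mol reaction energy in electronic energy between the minima at the two ends of the path at ωB97M-V/def2-TZVP//B3LYP-D3(BJ)/def2-SVP in the gas phase. It also has a 38.1 kcal/mol reaction energy in electronic energy between the minima at the two ends of the path at B3LYP-D3(BJ)/def2-SVP in the gas phase. The step shows a 31.1 kcal/mol reaction energy in electronic energy between the separate, relaxed molecules of the two sides at ωB97M-V/def2-TZVP//B3LYP-D3(BJ)/def2-SVP in the gas phase.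

The blind forecast of 6.0 kcal/mol for the reaction energy in electronic energy between the separate, relaxed molecules of the two sides at ωB97M-V/def2-TZVP//B3LYP-D3(BJ)/def2-SVP in the gas phase was 25.1 kcal/mol too low.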